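Which bonds change in `CC[S@@:5]([CH2:7][CH:8]=[CH2:3])=[O:4]>>CC[S:5][O:4][CH2:3][CH:8]=[CH2:7]`, and where does the computed barrier of this step stand among the steps of its class? C3-O4 has to form and C7-S5 has to break. The step drawn here, read from left to right, is a [2,3]-sigmatropic rearrangement of an allylic sulfoxide or selenoxide (the Mislow-Evans type). The reactant `[CH2:3]=[CH:8][CH2:7][S@@:5](=[O:4])CC` is a sulfoxide: S5 carries an ethyl group, O4 through a double bond, and an allyl chain through C7. That chain runs from C7 through C8 to C3, with its double bond between C8 and C3. C7 and C3 each carry two hydrogens, and C8 carries one. S5 is drawn with a defined configuration in the reactant and with none in the product `[CH2:7]=[CH:8][CH2:3][O:4][S:5]CC`. In that product, S5 is bonded to the ethyl group and O4, and O4 to C3. C8-C7 rises to a double bond, while C3-C8 and S5-O4 each drop to a single bond. At the saddle point the reacting atoms form a ring of five atoms. The zero of every barrier is the reactant at its lowest located minimum; the structures are the gas-phase ones throughout, and a solvent model is laid on them in single-point calculations; every barrier here is an electronic energy at B3LYP-D3(BJ)/def2-SVP. For this step a barrier of 13.6 kcal/mol in the gas phase stands beside one of 16.7 kcal/mol in a conductor-like polarizable continuum model of acetonitrile; the shift with the change of medium is +3.1 kcal/mol. Taking the 157 counted steps of the class together, the shifts centre on a median of +2.8 kcal/mol, with eight of ten inside +1.9 kcal/mol to +3.4 kcal/mol; this step is one of the counted; it lies within that span. Where a further step of this class comes in, add 2.8 kcal/mol to its barrier in the gas phase to estimate the one in the conductor-like model of acetonitrile, the margin being 0.9 kcal/mol (so far does the span reach from its median); such a margin leaves the continuum model's own error aside. For the step at hand, 13.6 kcal/mol plus 2.8 kcal/mol gives 16.4 kcal/mol; the calculation in the conductor-like model of acetonitrile gives 16.7 kcal/mol, so that 0.3 kcal/mol lies between the two, inside the margin; the barrier in the gas phase, left as it is, lies 3.1 kcal/mol from the value computed in the conductor-like model of acetonitrile. On the same geometries the more reliable ωB97M-V/def2-TZVP gives this step a gas-phase barrier of 26.6 kcal/mol.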